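`CC[N+:8](=[CH2:5])[O-:1].C[C:7]#[C:9]C1OCCO1`

What number does the barrier of this step stand for, and how far does it move with the kind of energy, the level and the medium?

The reacting atoms form a ring of five atoms, O1, N8, C5, C7 and C9, in the step drawn as `CC[N+:8](=[CH2:5])[O-:1].C[C:7]#[C:9]C1OCCO1>>CC[N:8]1[CH2:5][C:7](C)=[C:9](C2OCCO2)[O:1]1`. The step drawn here, read from left to right, is a 1,3-dipolar cycloaddition of a nitrone to an alkyne. Two bonds form, C5-C7 and O1-C9, and they close the ring. C5-N8 drops to a single bond, and C7-C9 drops to a double bond. C7 keeps its methyl group, and C9 keeps the ring with two oxygens. How high is the saddle point between these two ends, and what exactly does that height count?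

Unless the sentence names something else, read every energy as electronic energy at ωB97M-V/def2-TZVP on geometries from B3LYP-D3(BJ)/def2-SVP in the gas phase and every barrier as measured from the complex of the two partners. On that footing the calculation finds a barrier of 18.4 kcal/mol at ωB97M-V/def2-TZVP//B3LYP-D3(BJ)/def2-SVP in the gas phase, in electronic energy, above the complex of the two partners. Zero-point energy comes next, and the climb comes out as a barrier of 19.1 kcal/mol at ωB97M-V/def2-TZVP//B3LYP-D3(BJ)/def2-SVP in the gas phase, in electronic energy with zero-point energy, above the complex of the two partners. Enthalpy shows a barrier of 17.8 kcal/mol at ωB97M-V/def2-TZVP//B3LYP-D3(BJ)/def2-SVP in the gas phase, in enthalpy, above the complex of the two partners. Free energy brings a barrier of 22.4 kcal/mol at ωB97M-V/def2-TZVP//B3LYP-D3(BJ)/def2-SVP in the gas phase, in free energy (harmonic, 1 atm), above the complex of the two partners.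

In the treatment of low modes after Grimme, each vibration's entropy lies between that of a harmonic oscillator and that of a free rotor, the softer vibrations closer to the rotor, while zero-point energy and enthalpy stay harmonic. Treated that way, the low modes give a barrier of 20.9 kcal/mol at ωB97M-V/def2-TZVP//B3LYP-D3(BJ)/def2-SVP in the gas phase, in free energy (low modes after Grimme, 1 atm), above the complex of the two partners. The standard state is the last choice of this kind. The harmonic treatment then gives a barrier of 22.4 kcal/mol at ωB97M-V/def2-TZVP//B3LYP-D3(BJ)/def2-SVP in the gas phase, in free energy (harmonic, 1 M), above the complex of the two partners. The treatment of low modes gives a barrier of 20.9 kcal/mol at ωB97M-V/def2-TZVP//B3LYP-D3(BJ)/def2-SVP in the gas phase, in free energy (low modes after Grimme, 1 M), above the complex of the two partners.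

The geometries stay and the level changes. The barrier in electronic energy above the complex of the two partners in the gas phase, always with the saddle point and the minima on both sides as optimised at B3LYP-D3(BJ)/def2-SVP, comes to 15.1 kcal/mol at B3LYP-D3(BJ)/def2-SVP, 16.2 kcal/mol at M06-2X/6-31G(d), 19.5 kcal/mol at M06-2X/def2-TZVP, 13.3 kcal/mol at PBE0-D3(BJ)/def2-SVP and 18.4 kcal/mol at ωB97M-V/def2-TZVP. Taken one by one, from B3LYP-D3(BJ)/def2-SVP to M06-2X/6-31G(d)//B3LYP-D3(BJ)/def2-SVP the barrier, counted from the complex of the two partners, rises by 1.1 kcal/mol; both barriers are in electronic energy in the gas phase. In the same comparison, from B3LYP-D3(BJ)/def2-SVP to M06-2X/def2-TZVP//B3LYP-D3(BJ)/def2-SVP the barrier, counted from the complex of the two partners, rises by 4.4 kcal/mol; both barriers are in electronic energy in the gas phase. Finally, from B3LYP-D3(BJ)/def2-SVP to PBE0-D3(BJ)/def2-SVP//B3LYP-D3(BJ)/def2-SVP the barrier, counted from the complex of the two partners, falls by 1.8 kcal/mol; both barriers are in electronic energy in the gas phase.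

Solvent comes last. The barrier, counted from the complex of the two partners, rises by 1.6 kcal/mol on the way from the gas phase into a conductor-like polarizable continuum model of acetonitrile, at B3LYP-D3(BJ)/def2-SVP, in electronic energy. With a second model of the same solvent, the barrier, counted from the complex of the two partners, rises by 1.8 kcal/mol on the way from the gas phase into the SMD (solvation model based on density) continuum model of acetonitrile, at B3LYP-D3(BJ)/def2-SVP, in electronic energy. For a second solvent, the barrier, counted from the complex of the two partners, moves by 0.9 kcal/mol on the way from the gas phase into a conductor-like polarizable continuum model of toluene, at B3LYP-D3(BJ)/def2-SVP, in electronic energy: the two values count as about the same.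

The path ends in the five-membered ring `CCN1CC(C)=C(C2OCCO2)O1`. The step has a -42.5 kcal/mol reaction energy at B3LYP-D3(BJ)/def2-SVP in the gas phase, in electronic energy, between the minima at the two ends of the path. The step ends with a -44.6 kcal/mol reaction energy at ωB97M-V/def2-TZVP//B3LYP-D3(BJ)/def2-SVP in the gas phase, in electronic energy, between the minima at the two ends of the path.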